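The bonds to be made and broken in this case are read from the labelled reaction `CN1[CH2:5][CH:2]=[C:3](c2ccccc2F)[CH2:8]1>>Cn1[cH:5][cH:2][c:3](-c2ccccc2F)[cH:8]1.[H][H]`. The step drawn here, read from left to right, is a loss of dihydrogen from a five-membered ring (a 1,4-elimination across the ring). H5-H8 has to be made, and H5-C5 and C8-H8 have to be broken.

The reactant is a five-membered ring of one nitrogen and four carbons, with a methyl group on the nitrogen. Going round the ring from the nitrogen, the carbons run C5, C2, C3, C8. C5 and C8 are the two ring carbons bonded to the nitrogen, and each is a methylene carbon bearing two hydrogens: H5 is one of the pair on C5, and H8 is one of the pair on C8. C5 and C8 are separated by the nitrogen on one side of the ring and by C2 and C3 on the other. The one double bond drawn in the ring is C2-C3. C2 bears one hydrogen. C3 bears none; it carries an ortho-fluorophenyl group, a benzene ring with its fluorine on the carbon next to the point of attachment.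

Three ring bonds change their order as drawn: C5-C2 rises to a double bond, C3-C8 rises to a double bond, and C2-C3 drops to a single bond. The product ring is a pyrrole with these two new double bonds, and C5 and C8 now bear one hydrogen each. H5 and H8 leave joined as dihydrogen, the second product. The methyl group on the nitrogen and the ortho-fluorophenyl group on C3 stand in the same places on both sides of the arrow.

Both barriers are electronic energies in the gas phase, counted from the reactant at its lowest located minimum, on geometries from B3LYP-D3(BJ)/def2-SVP. This step's barrier is 45.8 kcal/mol at B3LYP-D3(BJ)/def2-SVP and 46.7 kcal/mol at B3LYP-D3(BJ)/def2-TZVP: it moves by +0.9 kcal/mol. Its class, 149 steps computed alike, has a median of +0.9 kcal/mol for that change, with eight of ten from +0.3 kcal/mol to +1.7 kcal/mol: this step lies inside that span. For a next step of this class computed alike: add the class's median to the barrier at B3LYP-D3(BJ)/def2-SVP and allow for 0.8 kcal/mol: so near the sum came to the barrier at B3LYP-D3(BJ)/def2-TZVP in eight of ten or more of these steps. For this step too the sum came within the allowance: 46.7 kcal/mol, 0.0 kcal/mol from its barrier at B3LYP-D3(BJ)/def2-TZVP.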